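`COC(=O)[C:6]1=[C:5](C#N)[C@H:2]2O[C@@H:4]1[CH:8]=[CH:9]2>>COC(=O)[C:6]#[C:5]C#N.o1[cH:2][cH:9][cH:8][cH:4]1`

`COc1ccccc1[C:6]1=[C:5](C#N)[C@H:2]2O[C@@H:4]1[CH:8]=[CH:9]2>>COc1ccccc1[C:6]#[C:5]C#N.o1[cH:2][cH:9][cH:8][cH:4]1`

The two reactions shown share their class: either one, taken from left to right as drawn, is a retro-Diels-Alder loss of an alkyne from a 7-oxanorbornadiene to a furan.

Both the methoxycarbonyl member and the 2-methoxyphenyl member have the same bridged core on the left-hand side and the same furan on the right-hand side. Each left-hand side is one molecule: a six-membered carbon ring of C2, C5, C6, C4, C8 and C9, with an oxygen bridge between C2 and C4 and a cyano group on C5. Each right-hand side is two molecules: the furan, whose five-membered ring holds that oxygen with C2, C9, C8 and C4, and an alkyne that has its triple bond between C6 and C5.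

Two bonds break, C2-C5 and C4-C6. The right-hand side has no bond between atoms that were unbonded on the left; what it has is a different bond type in four places. C2-C9 and C8-C4 are single on the left and double on the right, C9-C8 is double on the left and single on the right, and C6-C5 is double on the left and triple on the right.

The one group that is changed stands on C6, an atom whose bonds change, on both sides. In the methoxycarbonyl member, C6 carries the ester group through its carbonyl carbon. In the 2-methoxyphenyl member, C6 carries a benzene ring through a ring carbon, with a methoxy group on the neighbouring ring carbon. On the right-hand side this group stands on the alkyne, on C6, and the furan carries none of it.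

Lower means more negative or less positive, and a lower member is named only where the two differ by more than 1.0 kcal/mol; right-hand side less left-hand side, taken between the separate, relaxed molecules of the two sides: that is either member's reaction energy; at neither level is a structure relaxed again: reactants and products stand as optimised at B3LYP-D3(BJ)/def2-SVP; what is compared throughout is the electronic reaction energy in the gas phase.

Taken at B3LYP/def2-SVP, the reaction energy is 11.5 kcal/mol in the methoxycarbonyl member's case and 3.7 kcal/mol in the 2-methoxyphenyl member's: the 2-methoxyphenyl member is lower in reaction energy by 7.8 kcal/mol.

For the reaction energy at B3LYP-D3(BJ)/def2-SVP the calculation returns 19.7 kcal/mol for the methoxycarbonyl member and 13.8 kcal/mol for the 2-methoxyphenyl member; the two differ by 5.9 kcal/mol, with the 2-methoxyphenyl member the lower.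

Run the 2-methoxyphenyl member's reaction forwards and the methoxycarbonyl member's backwards, on paper: the energy of that exchange is the 2-methoxyphenyl member's reaction energy less the methoxycarbonyl member's.

Between B3LYP/def2-SVP and B3LYP-D3(BJ)/def2-SVP the shifts in reaction energy are +8.2 kcal/mol for the methoxycarbonyl member, +10.1 kcal/mol for the 2-methoxyphenyl member; the difference was -7.8 kcal/mol and becomes -5.9 kcal/mol: a change of 1.9 kcal/mol.

Within the class (202 counted pairs from 157 reactions), a pair's difference changes by a median of 0.3 kcal/mol, against 7.0 kcal/mol for a reaction energy alone, both as sizes; in eight pairs out of ten the change is 0.9 kcal/mol or less; for the 103 pairs that can be ranked at B3LYP/def2-SVP, the ranking at B3LYP-D3(BJ)/def2-SVP is the same in 98, reversed in none and too close to call in 5; this pair was itself counted for the class.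

Looking ahead to the next pair of this class, carry the difference at B3LYP/def2-SVP over unchanged; eight times out of ten the difference at B3LYP-D3(BJ)/def2-SVP lies within 0.9 kcal/mol of that; of the 103 ranked pairs the ranking survives in 98; single reaction energies are shifted at least twice as much, 7.0 kcal/mol against 0.3 kcal/mol in the median; the counts compare one setting with the other and give no verdict on either level.

This pair's own difference changes by 1.9 kcal/mol between the two settings, outside the rule's 0.9 kcal/mol; the 2-methoxyphenyl member stays the lower member, at B3LYP/def2-SVP and at B3LYP-D3(BJ)/def2-SVP.

How often such an estimate holds was counted on some computed cases of the class; for further cases it may hold less often.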